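`C[c:4]1[c:5](N)[cH:3][nH][c:6]1O`

Both members are five-membered rings in which the ring nitrogen sits between C3 and C6. C6 bears a hydroxyl group, C4 a methyl group, and C3 a hydrogen atom. The amino member is `C[c:4]1[c:5](N)[cH:3][nH][c:6]1O`, the hydrogen member `C[c:4]1[cH:5][cH:3][nH][c:6]1O`. The single point of variation is C5, which carries an amino group in one case and a hydrogen atom in the other. C5 is the ring neighbour of C3, one of the two carbons that become joined, and it takes no part in the new bond itself. In the step, written for the amino member as `C[c:4]1[c:5](N)[cH:3][nH][c:6]1O>>C[C:4]1=[C:5](N)[CH:3]2N[C:6]12O`, C6-C3 forms across the ring. The product contains a three-membered ring of C3, nitrogen and C6 fused to a four-membered ring that holds C4 and C5.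

The forecaster reasoned that two donor groups pushing into one small ring would raise the energy of the amino reactant. It reasoned further that the amino group would feed density through C5 toward C3 as that carbon approaches the oxygen-bearing C6. The hydrogen member was thought to have neither effect. The forecaster expected the amino member to reach its transition state more readily. The margin should stay limited, the forecaster argued, since the donor stands one position away from the bond-forming carbon.

For every energy below, barriers are counted from the minimum at the reactant end of the path; unless something else is named they are given in electronic energy, in the gas phase, at ωB97M-V/def2-TZVP//B3LYP-D3(BJ)/def2-SVP. On the order of the two members, the blind forecast that the amino member would have the lower barrier holds: the barrier in electronic energy above the minimum at the reactant end of the path at ωB97M-V/def2-TZVP//B3LYP-D3(BJ)/def2-SVP in the gas phase for the amino member, 81.7 kcal/mol, is lower than that for the hydrogen member, 96.6 kcal/mol. As to the size of the difference: the blind forecast of 2.5 kcal/mol for the gap by which the amino member would lie below the other, both barriers taken in electronic energy above the minimum at the reactant end of the path at ωB97M-V/def2-TZVP//B3LYP-D3(BJ)/def2-SVP in the gas phase, came out 12.4 kcal/mol too small. From one member to the other, the barrier in electronic energy above the minimum at the reactant end of the path at ωB97M-V/def2-TZVP//B3LYP-D3(BJ)/def2-SVP in the gas phase of the amino member lies 14.9 kcal/mol below that of the hydrogen member.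

The two transition states can now be inspected; charges are IAO charges and bond orders are Wiberg bond orders in the IAO basis, at B3LYP-D3(BJ)/def2-SVP. The bond to ask about is C6-C3, whose C3 end adjoins the varied position. In the calculation, the share of its change in bond order that C6-C3 has made at the transition state of the hydrogen member, 39%, is smaller than that at the transition state of the amino member, 47%. On the position along the path, the transition state of the hydrogen member is early, and the transition state of the amino member is central. At the oxygen-bearing end of the new bond, the charge on C6 at the transition state of the hydrogen member, 0.43 e, is more positive than that at the transition state of the amino member, 0.40 e. At the other end, next to the varied group, the charge on C3 at the transition state of the amino member, -0.33 e, is more negative than that at the transition state of the hydrogen member, -0.26 e. For the end point of the step, the reaction energy in electronic energy between the minima at the two ends of the path at ωB97M-V/def2-TZVP//B3LYP-D3(BJ)/def2-SVP in the gas phase for the amino member, 63.2 kcal/mol, is lower than that for the hydrogen member, 70.4 kcal/mol. Which charge at the transition state goes with the barrier in this pair? In this pair the lower barrier in electronic energy above the minimum at the reactant end of the path at ωB97M-V/def2-TZVP//B3LYP-D3(BJ)/def2-SVP in the gas phase goes with the more negative charge on C3 at the transition state.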